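How high is the barrier of this step, and where is that number counted from: `C[C:8](=O)[O:1]/[C:9](C)=[C:3](/c1ccncc1)[C:4](C(F)(F)F)=[O:5]>>C[C:8](=O)[O:5]/[C:4](C(F)(F)F)=[C:3](/c1ccncc1)[C:9](C)=[O:1]`?

Start from the drawing. C8 is the carbonyl carbon of an acetyl group and is bonded to O1. O1 sits on C9, which also carries a methyl group and is double-bonded to C3. C3 carries the pyridine ring and C4. C4 carries the trifluoromethyl group and is double-bonded to O5. Across the arrow, O5-C8 forms and O1-C8 breaks. C4-C3 rises to a double bond and C9-O1 rises to a double bond; O5-C4 drops to a single bond and C3-C9 drops to a single bond.

As drawn, from left to right, this step is a 1,5-shift of an acyl group between the two oxygens of an enol ester of a 1,3-dicarbonyl compound.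

Before any energy, consider what the structures alone suggested. The forecaster pictured C8 bound to both oxygens at the saddle point. It reasoned that the acetyl carbonyl must pyramidalize there and that both bonds to C8 are long and partial. It judged that such a shift should be fairly demanding.

The forecaster reasoned that the carbonyl at C4 is destabilized by the trifluoromethyl group beside it. It argued that the methyl ketone at C9 is comfortable as a carbonyl. It assumed that the pyridine ring does not discriminate between the two sides. It concluded that the product should lie below the reactant.

Now for the convention: barriers are counted from the reactant at its lowest located minimum; unless something else is named they are given in electronic energy, in the gas phase, at ωB97M-V/def2-TZVP//B3LYP-D3(BJ)/def2-SVP. The calculation puts a 15.5 kcal/mol barrier in electronic energy above the reactant at its lowest located minimum at ωB97M-V/def2-TZVP//B3LYP-D3(BJ)/def2-SVP in the gas phase on this saddle point. The blind forecast of 30.0 kcal/mol for the barrier in electronic energy above the reactant at its lowest located minimum at ωB97M-V/def2-TZVP//B3LYP-D3(BJ)/def2-SVP in the gas phase lies 14.5 kcal/mol over the calculated value.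

This step involves one molecule. The path has a minimum of its own at the reactant end, and that is a starting point too. Counted from there, the saddle point stands at a 15.5 kcal/mol barrier in electronic energy above the minimum at the reactant end of the path at ωB97M-V/def2-TZVP//B3LYP-D3(BJ)/def2-SVP in the gas phase.

Next, keep the geometries and change the level. On the geometries optimised at B3LYP-D3(BJ)/def2-SVP, the saddle point's and those of the minima on both sides, the barrier in electronic energy above the reactant at its lowest located minimum in the gas phase comes to 13.2 kcal/mol at B3LYP-D3(BJ)/def2-SVP, 12.9 kcal/mol at B3LYP/6-31G(d), 12.8 kcal/mol at B3LYP-D3(BJ)/6-31G(d), 13.2 kcal/mol at B3LYP-D3(BJ)/def2-TZVP and 15.5 kcal/mol at ωB97M-V/def2-TZVP. Set against the level of the geometries, going from B3LYP-D3(BJ)/def2-SVP to B3LYP/6-31G(d)//B3LYP-D3(BJ)/def2-SVP, in electronic energy in the gas phase, moves the barrier, counted from the reactant at its lowest located minimum, by 0.3 kcal/mol, which counts as about the same. Then, going from B3LYP-D3(BJ)/def2-SVP to B3LYP-D3(BJ)/6-31G(d)//B3LYP-D3(BJ)/def2-SVP, in electronic energy in the gas phase, moves the barrier, counted from the reactant at its lowest located minimum, by 0.4 kcal/mol, which counts as about the same. Finally, going from B3LYP-D3(BJ)/def2-SVP to B3LYP-D3(BJ)/def2-TZVP//B3LYP-D3(BJ)/def2-SVP, in electronic energy in the gas phase, moves the barrier, counted from the reactant at its lowest located minimum, by 0.0 kcal/mol, which counts as about the same.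

What about the medium? Four continuum models remain to be looked at. First, going from the gas phase to a conductor-like polarizable continuum model of toluene at B3LYP-D3(BJ)/def2-SVP, in electronic energy, moves the barrier, counted from the reactant at its lowest located minimum, by 0.2 kcal/mol, which counts as about the same. Second, going from the gas phase to the SMD (solvation model based on density) continuum model of toluene at B3LYP-D3(BJ)/def2-SVP, in electronic energy, moves the barrier, counted from the reactant at its lowest located minimum, by 0.2 kcal/mol, which counts as about the same. Third, going from the gas phase to a conductor-like polarizable continuum model of acetonitrile at B3LYP-D3(BJ)/def2-SVP, in electronic energy, moves the barrier, counted from the reactant at its lowest located minimum, by 0.3 kcal/mol, which counts as about the same. Fourth, going from the gas phase to the SMD (solvation model based on density) continuum model of acetonitrile at B3LYP-D3(BJ)/def2-SVP, in electronic energy, moves the barrier, counted from the reactant at its lowest located minimum, by 0.1 kcal/mol, which counts as about the same.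

Where does the step lead? The path has a 0.5 kcal/mol reaction energy in electronic energy between the minima at the two ends of the path at ωB97M-V/def2-TZVP//B3LYP-D3(BJ)/def2-SVP in the gas phase. It also shows a 0.8 kcal/mol reaction energy in electronic energy between the minima at the two ends of the path at B3LYP-D3(BJ)/def2-SVP in the gas phase. The two sides have a 0.5 kcal/mol reaction energy in electronic energy between the separate, relaxed molecules of the two sides at ωB97M-V/def2-TZVP//B3LYP-D3(BJ)/def2-SVP in the gas phase. The blind forecast of -4.0 kcal/mol for the reaction energy in electronic energy between the separate, relaxed molecules of the two sides at ωB97M-V/def2-TZVP//B3LYP-D3(BJ)/def2-SVP in the gas phase lies 4.5 kcal/mol under the calculated value.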